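`O=C[C:4]#[N+:9][S-:8].CC(C)(C)C(=O)[CH:2]=[CH2:6]`

I have two bonds to make, C4-C2 and S8-C6, and this is the step as drawn: `O=C[C:4]#[N+:9][S-:8].CC(C)(C)C(=O)[CH:2]=[CH2:6]>>CC(C)(C)C(=O)[C@@H:2]1[C:4](C=O)=[N:9][S:8][CH2:6]1`. No drawn bond breaks outright. C4-N9 goes from a triple to a double bond. C2-C6 drops to a single bond. C4 keeps its aldehyde group. C2 keeps its tert-butyl ketone group. S8 ends up on C6, the methylene end of the alkene. The product is a five-membered ring of C2, C4, N9, S8 and C6. The step drawn here, read from left to right, is a 1,3-dipolar cycloaddition of a nitrile sulfide to an alkene.

I take the saddle point as optimised at B3LYP-D3(BJ)/def2-SVP in the gas phase, with the minima on both sides from that same level. Two things are open. How high is the saddle point at the level of its own optimisation? And what do other levels give for this same saddle point, with the structures left as they are?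

I start with the level of the optimisation. Unless something else is named, an energy here is an electronic energy at B3LYP-D3(BJ)/def2-SVP in the gas phase, and a barrier is counted from the separated molecules. The calculation finds a 0.6 kcal/mol barrier in electronic energy above the separated molecules at B3LYP-D3(BJ)/def2-SVP in the gas phase. The same saddle point also carries a 7.9 kcal/mol barrier in electronic energy above the complex of the two partners at B3LYP-D3(BJ)/def2-SVP in the gas phase. Counted from the complex of the two partners the barrier in electronic energy at B3LYP-D3(BJ)/def2-SVP in the gas phase is 7.3 kcal/mol higher than counted from the separated molecules. Keep basis-set superposition in mind: with a double-zeta basis, partners that sit close use each other's basis functions, so the complex and the saddle point both come out a few kcal/mol too low relative to the separated molecules.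

Now the single points. I take the levels one at a time, changing one thing and then the next. Dropping the dispersion term and keeping the basis set, I read an 11.4 kcal/mol barrier in electronic energy above the separated molecules at B3LYP/def2-SVP//B3LYP-D3(BJ)/def2-SVP in the gas phase. Then I change the basis set as well, and the saddle point stands at an 11.1 kcal/mol barrier in electronic energy above the separated molecules at B3LYP/6-31G(d)//B3LYP-D3(BJ)/def2-SVP in the gas phase.

Now the product side. What lies between the separate starting molecules and the relaxed ring at each of the three levels? The calculation has a reaction energy in electronic energy between the separate, relaxed molecules of the two sides at B3LYP-D3(BJ)/def2-SVP in the gas phase that comes to -50.5 kcal/mol. Next stands a reaction energy in electronic energy between the separate, relaxed molecules of the two sides at B3LYP/def2-SVP//B3LYP-D3(BJ)/def2-SVP in the gas phase that comes to -41.1 kcal/mol. The third entry is a reaction energy in electronic energy between the separate, relaxed molecules of the two sides at B3LYP/6-31G(d)//B3LYP-D3(BJ)/def2-SVP in the gas phase that comes to -42.6 kcal/mol.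

I return to the barrier and set each level against the level of the optimisation, in the same order as before. The dispersion term comes with a number of its own. At B3LYP-D3(BJ)/def2-SVP, in electronic energy, the D3(BJ) dispersion term lowers the barrier, counted from the separated molecules, by 10.7 kcal/mol. One level remains. In electronic energy in the gas phase, the change from B3LYP-D3(BJ)/def2-SVP to B3LYP/6-31G(d)//B3LYP-D3(BJ)/def2-SVP raises the barrier, counted from the separated molecules, by 10.5 kcal/mol. Outside that comparison, ωB97M-V/def2-TZVP, which benchmarks usually find more accurate, gives this step a barrier of 10.0 kcal/mol above the complex of the two partners and a reaction energy of -59.4 kcal/mol on the same geometries.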